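Start with what the drawing gives you: `C[CH:7]=[N+:6]=[N-:1]` and `COC[CH:5]=[C:8](C)C`. On the one side, C7 carries a methyl group and one hydrogen and is bonded to N6, which leads on to the terminal N1. On the other side, C5 carries one hydrogen and the methoxymethyl group, and its double-bond partner C8 carries two methyl groups.

Where can the new bonds go? C7 and N1 each need an alkene carbon, and you have two ways to pair them. Paths 1 and 2 form C7-C5 and N1-C8, as in `C[CH:7]=[N+:6]=[N-:1].COC[CH:5]=[C:8](C)C>>COC[C@@H:5]1[C@H:7](C)[N:6]=[N:1][C:8]1(C)C`. Paths 3 and 4 form C7-C8 and N1-C5, as in `C[CH:7]=[N+:6]=[N-:1].COC[CH:5]=[C:8](C)C>>COC[C@@H:5]1[N:1]=[N:6][C@H:7](C)[C:8]1(C)C`. In every case C5-C8 drops to a single bond, C7-N6 drops to a single bond, and the product is a five-membered ring. Within each pairing, the paths differ in the relative arrangement at C5 and C7. Path 1 gives `COC[C@@H]1[C@@H](C)N=NC1(C)C` and path 2 gives `COC[C@@H]1[C@H](C)N=NC1(C)C`, while path 3 gives `COC[C@H]1N=N[C@H](C)C1(C)C` and path 4 gives `COC[C@@H]1N=N[C@H](C)C1(C)C`.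

What should these structures lead one to expect? The forecaster reasoned that the choice of pairing would matter most. It reasoned that C7 would be the nucleophilic end of the dipole and that C5 would be the more open and relatively electron-poor carbon, though it was probably mistaken to call C5 electron-poor, as the two methyl groups on C8 should make C5 the more electron-rich alkene carbon. It expected that N1 would take C8 because C8 would best carry developing positive character. Paths 3 and 4 should force a bond between a carbon with one methyl group and a carbon with two, and the forecaster expected that this mismatch would push both transition states up. The forecaster pictured the methyl group on C7 and the methoxymethyl group on C5 on opposite faces in paths 1 and 3. It pictured them on the same face in paths 2 and 4. The forecaster expected that the same-face arrangement would cost a little in each pairing. It expected that the barriers would rise from path 1 through path 2 and path 3 to path 4.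

Energies are given in electronic energy at ωB97M-V/def2-TZVP//B3LYP-D3(BJ)/def2-SVP in the gas phase and a barrier is counted from the separated molecules, unless something else is named. On the sequence of the four paths: the blind forecast that the barriers would rise in the order path 1, path 2, path 3 and path 4 holds as far as the calculation tells them apart: in rising order of the barrier in electronic energy above the separated molecules at ωB97M-V/def2-TZVP//B3LYP-D3(BJ)/def2-SVP in the gas phase: path 1, 15.2 kcal/mol, and path 2, 15.2 kcal/mol, about the same; path 4, 17.0 kcal/mol, and path 3, 17.2 kcal/mol, about the same.

Now follow the paths to their saddle points. Each transition state has its reacting atoms in a ring of five atoms. What do the forming bonds measure? The optimised structures have 2.30 Å for C7-C5 and 2.27 Å for N1-C8 at the transition state of path 2, then 2.28 Å for C7-C8 and 2.27 Å for N1-C5 at the transition state of path 4. For the remaining two you read 2.28 Å for C7-C8 and 2.27 Å for N1-C5 at the transition state of path 3, then 2.25 Å for C7-C5 and 2.31 Å for N1-C8 at the transition state of path 1.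

By bond order is meant the Wiberg bond order in the IAO basis, at B3LYP-D3(BJ)/def2-SVP. With that in hand, how far have the new bonds come? C7-C5 has made 34% of its change in bond order at the transition state of path 2, and N1-C8 has made 29% of its change in bond order. Read as a pair, C7-C5 and N1-C8 are about equally far along at the transition state of path 2. Turn to path 4. C7-C8 has made 35% of its change in bond order at the transition state of path 4, and N1-C5 has made 30% of its change in bond order. Here too, C7-C8 and N1-C5 are about equally far along at the transition state of path 4. Path 3 comes next. C7-C8 has made 35% of its change in bond order at the transition state of path 3, and N1-C5 has made 30% of its change in bond order. Once again, C7-C8 and N1-C5 are about equally far along at the transition state of path 3. On to path 1. C7-C5 has made 33% of its change in bond order at the transition state of path 1, and N1-C8 has made 28% of its change in bond order. As for the position of the saddle point on the path, the transition state is early in all four paths.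

Now go back to the two paths that form C7-C5. The barrier in electronic energy above the separated molecules at ωB97M-V/def2-TZVP//B3LYP-D3(BJ)/def2-SVP in the gas phase of path 2 and that of path 1 lie 0.0 kcal/mol apart, which counts as about the same. Path 1 and path 2 lie too close to name a winner. And what about the pairing that forms C7-C8? The barrier in electronic energy above the separated molecules at ωB97M-V/def2-TZVP//B3LYP-D3(BJ)/def2-SVP in the gas phase of path 4 lies 1.8 kcal/mol above that of path 1. The barrier in electronic energy above the separated molecules at ωB97M-V/def2-TZVP//B3LYP-D3(BJ)/def2-SVP in the gas phase of path 1 lies 2.0 kcal/mol below that of path 3. The four paths cover a range of 2.0 kcal/mol between the lowest and the highest value of the barrier in electronic energy above the separated molecules at ωB97M-V/def2-TZVP//B3LYP-D3(BJ)/def2-SVP in the gas phase in the series.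

Now the products. In rising order of the reaction energy in electronic energy between the separate, relaxed molecules of the two sides at ωB97M-V/def2-TZVP//B3LYP-D3(BJ)/def2-SVP in the gas phase: path 1, -44.5 kcal/mol; path 2, -42.9 kcal/mol; path 4, -40.6 kcal/mol; path 3, -39.2 kcal/mol. Does the reaction energy go along with the barrier here? Among the four paths, in every pair that differs in both, the lower barrier in electronic energy above the separated molecules at ωB97M-V/def2-TZVP//B3LYP-D3(BJ)/def2-SVP in the gas phase goes with the lower reaction energy between the separate, relaxed molecules of the two sides.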